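As drawn in `CS[C:8]([O:1][CH2:5][C:9](Br)=[CH2:4])=[S:2]>>CS[C:8](=[O:1])[S:2][CH2:4][C:9](Br)=[CH2:5]`, a bromine sits on C9, the middle carbon of the allyl unit, and a sulfur bearing a methyl group sits on C8. The reactant has C8 double-bonded to the sulfur S2 and single-bonded to the oxygen O1. O1 carries the allyl unit through its methylene carbon C5, C5 is joined to C9, and C9 is double-bonded to the terminal methylene carbon C4. S2, C8, O1, C5, C9 and C4 make a chain of six atoms, and at the saddle point they form a boat-shaped ring. Across that ring, the new bond S2-C4 forms and O1-C5 breaks. C8-O1 rises to a double bond and S2-C8 drops to a single bond. C5-C9 rises to a double bond and C9-C4 drops to a single bond. What is new in the product is a carbonyl group at C8 and an allyl unit on S2, attached through C4, with C5 now the terminal methylene carbon. This reaction's class has a card (a summary in numbers, counted over reactions of one class), which rests on 40 reactions of our own computing; each is, as drawn, a [3,3] rearrangement of an O-allylic thiono compound to the S-allylic thiolo compound, drawn as one step; they all start from an O-allylic S-methyl xanthate, N,N-dimethylthionocarbamate, O-methyl thionocarbonate or thionoester, and bear on the allyl part no group, one group on the middle carbon, or two methyl groups on the carbon that bears oxygen or the far end carbon; where a reaction has more than one path, the card counts the one that passes through a boat-shaped saddle point. The setting: electronic energy, ωB97M-V/def2-TZVP//B3LYP-D3(BJ)/def2-SVP, the gas phase; a barrier is measured from the minimum at the reactant end of the path. 31.5 kcal/mol is the card's median barrier, and 26.7 kcal/mol to 34.3 kcal/mol holds eight of ten of its barriers. On its own members, one left out at a time, the card's estimate errs by 2.1 kcal/mol on the mean and stays within two kcal/mol for 65% of them. This reaction's own estimate, made without it, is 31.5 kcal/mol. Calculated, this reaction's barrier is 31.8 kcal/mol. This reaction's barrier falls inside the span of eight of ten of the card's barriers. The estimate missed by 0.3 kcal/mol, too low; that is smaller than the card's mean error of 2.1 kcal/mol. At the saddle point, in eight of ten of the card's reactions S2-C4 measures between 2.43 Å and 2.67 Å; the card's estimate is 2.58 Å, the calculated length 2.49 Å; in eight of ten of the card's reactions O1-C5 measures between 1.83 Å and 1.94 Å; the card's estimate is 1.90 Å, the calculated length 1.86 Å.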